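`CN(C)C(=O)c1cccc(-[c:2]2[n:7][s:5][c:4](=O)[o:3]2)c1`

Two bonds have to be broken, C2-O3 and S5-C4, and no new bond has to be made between atoms that are apart in the reaction `CN(C)C(=O)c1cccc(-[c:2]2[n:7][s:5][c:4](=O)[o:3]2)c1>>CN(C)C(=O)c1cccc([C:2]#[N+:7][S-:5])c1.O=[C:4]=[O:3]`. The step drawn here, read from left to right, is a loss of carbon dioxide from a 1,3,4-oxathiazol-2-one to a nitrile sulfide. The reactant is a single molecule with no formal charges. Its heterocycle is a five-membered ring of C2, O3, C4, S5 and N7, drawn with aromatic atoms. In that ring O3 links C2 to C4, S5 links C4 to N7, and N7 closes the ring back to C2. C4 carries an exocyclic carbonyl oxygen, the one oxygen of that carbon without a label. C2 bears a benzene ring through a carbon-carbon bond that the reaction leaves in place. That benzene ring has a dimethylamide group in the meta position, away from the labelled atoms. N7 and S5 carry no substituent outside the ring, and the nitrogen-sulfur bond between them stays in place. Breaking C2-O3 and S5-C4 opens the ring at two places and gives two product molecules. One holds C4, O3 and the carbonyl oxygen: it is carbon dioxide, in which C4-O3 rises to a double bond and C4 bears two double-bonded oxygens. The other is an open chain on the benzene ring: C2-N7 is drawn as a triple bond, N7 bears a formal positive charge, and S5, now terminal, a formal negative charge. On geometries from B3LYP-D3(BJ)/def2-SVP throughout: electronic energies in the gas phase, with barriers from the reactant at its lowest located minimum. Between B3LYP-D3(BJ)/def2-SVP and B3LYP-D3(BJ)/def2-TZVP this step's barrier moves by -0.8 kcal/mol: from 33.4 kcal/mol to 32.6 kcal/mol. That move has a median of -0.6 kcal/mol in its class (170 steps computed alike) and runs from -1.0 kcal/mol to -0.3 kcal/mol in eight of ten: this step lies inside that span. Add the class's median to a barrier at B3LYP-D3(BJ)/def2-SVP: in eight of ten or more of these steps the sum lay within 0.4 kcal/mol of the barrier at B3LYP-D3(BJ)/def2-TZVP; on a next step of the class allow for as much. For this step the sum is 32.8 kcal/mol and the barrier at B3LYP-D3(BJ)/def2-TZVP 32.6 kcal/mol: 0.2 kcal/mol apart, within the allowance; taken as it is, the barrier at B3LYP-D3(BJ)/def2-SVP misses that at B3LYP-D3(BJ)/def2-TZVP by 0.8 kcal/mol; this step is itself among the 170 steps counted. This step's barrier is better taken from ωB97M-V/def2-TZVP, which on the same geometries gives 40.6 kcal/mol.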